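`[BH3-:7][NH3+:3].Fc1cc(F)cc([N:5]=[CH2:8])c1>>[BH2:7][NH2:3].Fc1cc(F)cc([NH:5][CH3:8])c1`

`[BH3-:7][NH3+:3].Cc1ccc([N:5]=[CH2:8])cc1>>[BH2:7][NH2:3].Cc1ccc([NH:5][CH3:8])cc1`

The pair shown is made of two reactions of a single class: each time, from left to right as drawn, a transfer of two hydrogens from an amine borane to an imine.

The amine borane stands on the left-hand side of both the 3,5-difluorophenyl member and the 4-methylphenyl member, with H3 on N3 and H7 on B7, and beside it an imine whose methylene carbon C8 is double-bonded to N5. On the right-hand side of each stand a neutral molecule of B7 and N3 with two hydrogens on each of these atoms, and a secondary amine in which N5 carries the former H3 and C8 is part of a methyl group holding the former H7. The right-hand side has two bonds that the left-hand side lacks, H3-N5 and H7-C8, and two are gone, H3-N3 and B7-H7. C8-N5 drops to a single bond. The formal charges drawn on B7 and N3 on the left-hand side are absent on the right-hand side. The one group changed is the aryl ring on N5: 3,5-difluorophenyl in the 3,5-difluorophenyl member, 4-methylphenyl in the 4-methylphenyl member. On each side of both reactions a ring carbon is bonded directly to N5, an atom whose bonds change. The two fluorines stand on ring carbons two positions from that carbon, and the methyl group stands on the ring carbon opposite it, so these substituents lie further off.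

A reaction energy is, for both members, the difference between the separate, relaxed molecules of the two sides, left-hand side subtracted from right-hand side; neither kind of energy has structures of its own: structures and harmonic frequencies are those of B3LYP-D3(BJ)/def2-SVP; two reaction energies within 1.0 kcal/mol of each other are too close to call; otherwise the more negative one is named as the lower; what is compared throughout is the reaction energy at B3LYP-D3(BJ)/def2-SVP in the gas phase; each free energy is that of ideal gases at 1 atm and 298.15 K.

The 3,5-difluorophenyl member's reaction energy in electronic energy amounts to -37.5 kcal/mol, the 4-methylphenyl member's to -35.0 kcal/mol; the two differ by 2.5 kcal/mol, with the 3,5-difluorophenyl member the lower.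

In free energy the reaction energy of the 3,5-difluorophenyl member is -36.5 kcal/mol and that of the 4-methylphenyl member -33.6 kcal/mol: the 3,5-difluorophenyl member is lower in reaction energy by 2.9 kcal/mol.

Subtracting the 3,5-difluorophenyl member's reaction energy from the 4-methylphenyl member's gives the energy of a formal exchange: the 4-methylphenyl member's reaction forwards, the 3,5-difluorophenyl member's backwards.

Between electronic energy and free energy the shifts in reaction energy are +1.0 kcal/mol for the 3,5-difluorophenyl member, +1.4 kcal/mol for the 4-methylphenyl member: the difference goes from +2.5 kcal/mol to +2.9 kcal/mol, a change of 0.4 kcal/mol.

From 126 reactions of this class 152 pairs were formed and counted: signs aside, the median is 2.0 kcal/mol for a reaction energy's shift and 0.4 kcal/mol for a difference's change, and 0.8 kcal/mol bounds the change in eight pairs out of ten; ranking is possible in electronic energy for 96 pairs: in free energy the ranking comes out the same in 84, opposite in none, too close to call in 12; the pairs counted for the class include this pair.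

For one more pair from the class, take the difference in free energy to be its value in electronic energy: within 0.8 kcal/mol of that value eight times out of ten; the ranking is kept in 84 of 96 ranked pairs; one reaction energy alone shifts by 2.0 kcal/mol in the median, at least double the 0.4 kcal/mol of a difference; the accuracy of the harmonic treatment is not what these counts test.

The rule, applied to this pair, misses by 0.4 kcal/mol, within the 0.8 kcal/mol allowed; the ranking is the same both times: the 3,5-difluorophenyl member lies lower in electronic energy and in free energy.

How often such an estimate holds was counted on some computed cases of the class; for further cases it may hold less often.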